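In `Fc1c(F)c(F)c([N:3]=[N+:5]=[N-:8])c(F)c1F.C[Se][CH:4]=[CH2:6]>>C[Se][C@@H:4]1[N:3](c2c(F)c(F)c(F)c(F)c2F)[N:5]=[N:8][CH2:6]1`, N3 of the azide carries a ring with five fluorines, and C4 of the alkene carries a methylselanyl group. C6 is the bare methylene end of the alkene, N8 is the terminal nitrogen of the azide, and N5 stands between N3 and N8. The new bonds N3-C4 and N8-C6 form, N3-N5 drops to a single bond, C4-C6 drops to a single bond, and a ring of five atoms closes.

The step drawn here, read from left to right, is a 1,3-dipolar cycloaddition of an azide to an alkene.

What might one expect from these groups? The forecaster reasoned that the fluorines would lower the accepting orbital of the azide and make the dipole electrophilic. The selenium group should raise the filled orbital of the alkene. The forecaster judged that this electronic match would bring the barrier down. For the overall energy, the forecaster reasoned that two pi bonds would be traded for two sigma bonds. It expected a clearly exothermic step, with some cost from the lost conjugation of the azide with the aryl ring.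

How high is the barrier? Unless something else is named, an energy here is an electronic energy at ωB97M-V/def2-TZVP on geometries from B3LYP-D3(BJ)/def2-SVP in the gas phase and a barrier is counted from the separated molecules. The calculation places the saddle point at a 16.3 kcal/mol barrier in electronic energy above the separated molecules at ωB97M-V/def2-TZVP//B3LYP-D3(BJ)/def2-SVP in the gas phase. The blind forecast of 15.0 kcal/mol for the barrier in electronic energy above the separated molecules at ωB97M-V/def2-TZVP//B3LYP-D3(BJ)/def2-SVP in the gas phase proved 1.3 kcal/mol too low, which counts as a hit.

What does the kind of energy do to that figure? Zero-point energy comes next, with a 17.5 kcal/mol barrier in electronic energy with zero-point energy above the separated molecules at ωB97M-V/def2-TZVP//B3LYP-D3(BJ)/def2-SVP in the gas phase. Enthalpy gives a 16.9 kcal/mol barrier in enthalpy above the separated molecules at ωB97M-V/def2-TZVP//B3LYP-D3(BJ)/def2-SVP in the gas phase. The free energy of activation is the difference in Gibbs free energy between the saddle point and the starting state, the quantity that enters the rate of a step. Its harmonic form comes out as a 30.4 kcal/mol barrier in free energy (harmonic, 1 atm) above the separated molecules at ωB97M-V/def2-TZVP//B3LYP-D3(BJ)/def2-SVP in the gas phase. The treatment of low modes after Grimme gives a 31.7 kcal/mol barrier in free energy (low modes after Grimme, 1 atm) above the separated molecules at ωB97M-V/def2-TZVP//B3LYP-D3(BJ)/def2-SVP in the gas phase. With the standard state moved, the harmonic form shows a 28.5 kcal/mol barrier in free energy (harmonic, 1 M) above the separated molecules at ωB97M-V/def2-TZVP//B3LYP-D3(BJ)/def2-SVP in the gas phase. The same move with the Grimme treatment shows a 29.8 kcal/mol barrier in free energy (low modes after Grimme, 1 M) above the separated molecules at ωB97M-V/def2-TZVP//B3LYP-D3(BJ)/def2-SVP in the gas phase.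

From where is the climb counted? Up to here the zero has been the separated molecules. The other zero is the complex of the two partners, the minimum at the reactant end of the path. Counted from there, the calculation finds a 23.6 kcal/mol barrier in electronic energy above the complex of the two partners at ωB97M-V/def2-TZVP//B3LYP-D3(BJ)/def2-SVP in the gas phase. The same zero yields a 26.1 kcal/mol barrier in free energy (harmonic, 1 atm) above the complex of the two partners at ωB97M-V/def2-TZVP//B3LYP-D3(BJ)/def2-SVP in the gas phase.

Where does the step lead? The path has a reaction energy that comes to -25.4 kcal/mol in electronic energy between the minima at the two ends of the path at ωB97M-V/def2-TZVP//B3LYP-D3(BJ)/def2-SVP in the gas phase. The geometry method alone has a reaction energy that comes to -20.6 kcal/mol in electronic energy between the minima at the two ends of the path at B3LYP-D3(BJ)/def2-SVP in the gas phase. The two sides have a reaction energy that comes to -32.8 kcal/mol in electronic energy between the separate, relaxed molecules of the two sides at ωB97M-V/def2-TZVP//B3LYP-D3(BJ)/def2-SVP in the gas phase. The blind forecast of -28.0 kcal/mol for the reaction energy in electronic energy between the separate, relaxed molecules of the two sides at ωB97M-V/def2-TZVP//B3LYP-D3(BJ)/def2-SVP in the gas phase proved 4.8 kcal/mol too high.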